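`CC[CH:6]=[N+:3]=[N-:9].CC[C:4](C)=[S:2]`

Five atoms make up the ring in which the bonds change: C6, N3, N9, C4 and S2. The reaction as drawn is `CC[CH:6]=[N+:3]=[N-:9].CC[C:4](C)=[S:2]>>CC[C@@H:6]1[N:3]=[N:9][C@:4](C)(CC)[S:2]1`. On the left, C6 carries an ethyl group and a hydrogen and is double-bonded to N3. N3 bears the positive formal charge and is double-bonded in turn to the terminal N9, which bears the negative one. In the second molecule, C4 carries a methyl group and an ethyl group and is double-bonded to S2.

The step drawn here, read from left to right, is a 1,3-dipolar cycloaddition of a diazo compound to a thiocarbonyl group.

On the right, C6 is bonded to N3 and S2, C4 is bonded to N9 and S2, and N3 and N9 share a double bond. The ring atoms are thus two carbons, two nitrogens and one sulfur. The ethyl group on C6 stands outside this ring, as do the methyl and ethyl groups on C4. Two bonds form, C6-S2 and N9-C4. C6-N3 drops to a single bond. S2-C4 drops to a single bond.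

Two conventions hold for all that comes next. Here, energies are given in electronic energy at B3LYP-D3(BJ)/def2-SVP in the gas phase, unless something else is named, and a barrier is counted from the complex of the two partners. Likewise, bond orders are Wiberg bond orders in the IAO basis and charges are IAO charges. The distances to watch are C6-S2 and N9-C4. In the calculation, 1% into the stretch of the path in which the bonds change, the electronic energy at B3LYP-D3(BJ)/def2-SVP in the gas phase stands at 1.6 kcal/mol above the complex of the two partners; C6-S2 is 2.88 Å long (bond order 0.07), N9-C4 is 2.67 Å long (0.08).

Where does the transition state lie? The transition state lies at 40% of the stretch of the path in which the bonds change.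

How high does it stand? The calculation finds a barrier in electronic energy above the complex of the two partners at B3LYP-D3(BJ)/def2-SVP in the gas phase that comes to 5.3 kcal/mol. Beside it stands a barrier in electronic energy above the complex of the two partners at ωB97M-V/def2-TZVP//B3LYP-D3(BJ)/def2-SVP in the gas phase that comes to 6.7 kcal/mol.

How far have the bond changes come at that point? Judged by how far the bond changes have come at the transition state, 28% on average (under 40% early, over 60% late), the transition state is early; the per cent of the stretch says where it lies on the way, which is another measure.

Which of the two new bonds has come further there? At the transition state, C6-S2 and N9-C4 are about equally far along.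

Do C6-S2 and N9-C4 change together or one after the other? Along the path C6-S2 and N9-C4 change together. Along the path the bonds change in one stage.

Where does each of the two reach the middle of its change? C6-S2 reaches half of its change at 55% of the stretch of the path in which the bonds change, and N9-C4 reaches half of its change at 57% of that stretch.

The same two distances, C6-S2 and N9-C4, are the ones to read once more. Then, 48% into the stretch of the path in which the bonds change, the electronic energy at B3LYP-D3(BJ)/def2-SVP in the gas phase stands at 4.7 kcal/mol above the complex of the two partners; C6-S2 is 2.43 Å long (bond order 0.41), N9-C4 is 2.14 Å long (0.39). At 48% of that stretch the path is not yet at its end: the energy there lies 31.6 kcal/mol above the minimum at the product end of the path. The step comes with a -26.9 kcal/mol reaction energy in electronic energy between the minima at the two ends of the path at B3LYP-D3(BJ)/def2-SVP in the gas phase. With the geometries unchanged, a better level, ωB97M-V/def2-TZVP, gives this step a reaction energy of -34.5 kcal/mol.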